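A: Start with the groups in `CC(C)[S@@:3](=O)[O:4][CH2:6][C:9](Cl)=[CH2:2]>>CC(C)[S:3](=O)([CH2:2][C:9](Cl)=[CH2:6])=[O:4]`. S3 carries an isopropyl group and a doubly bonded oxygen, and it is also bonded to O4. O4 is bonded to the methylene carbon C6. C6 is joined to C9, which bears the chlorine and a double bond to the methylene end C2.

B: And on the right?

A: There S3 is bonded to C2, so C2-S3 forms and C6-O4 breaks. C9-C6 rises to a double bond, C2-C9 drops to a single bond, and O4-S3 rises to a double bond. The chlorine stays on C9.

As drawn, from left to right, this step is a [2,3] rearrangement of an allyl sulfinate to an allyl sulfone.

B: Where do the geometries come from?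

A: The saddle point and the minima on both sides were optimised at B3LYP-D3(BJ)/def2-SVP. At the saddle point, the reacting atoms S3, O4, C6, C9 and C2 form a ring of five atoms. Every other level is a single point on those geometries.

B: How high is this saddle point at the level of the geometry, and what is the reaction energy there?

A: What follows is electronic energy at B3LYP-D3(BJ)/def2-SVP in the gas phase, with each barrier counted from the reactant at its lowest located minimum, wherever nothing else is named. The calculation gives a barrier of 34.9 kcal/mol at B3LYP-D3(BJ)/def2-SVP in the gas phase, in electronic energy, above the reactant at its lowest located minimum. For the overall step, it has a 1.9 kcal/mol reaction energy at B3LYP-D3(BJ)/def2-SVP in the gas phase, in electronic energy, between the reactant and the product, each at its lowest located minimum.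

B: What happens to those two numbers if we keep the functional and change the basis set?

A: This step now carries a barrier of 28.8 kcal/mol at B3LYP-D3(BJ)/def2-TZVP//B3LYP-D3(BJ)/def2-SVP in the gas phase, in electronic energy, above the reactant at its lowest located minimum. From B3LYP-D3(BJ)/def2-SVP to B3LYP-D3(BJ)/def2-TZVP//B3LYP-D3(BJ)/def2-SVP the barrier, counted from the reactant at its lowest located minimum, falls by 6.1 kcal/mol; both barriers are in electronic energy in the gas phase. The reaction energy is given as a -11.2 kcal/mol reaction energy at B3LYP-D3(BJ)/def2-TZVP//B3LYP-D3(BJ)/def2-SVP in the gas phase, in electronic energy, between the reactant and the product, each at its lowest located minimum.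

B: And if we keep that basis set and change the functional?

A: Then the step has a barrier of 37.6 kcal/mol at M06-2X/def2-TZVP//B3LYP-D3(BJ)/def2-SVP in the gas phase, in electronic energy, above the reactant at its lowest located minimum. From B3LYP-D3(BJ)/def2-SVP to M06-2X/def2-TZVP//B3LYP-D3(BJ)/def2-SVP the barrier, counted from the reactant at its lowest located minimum, rises by 2.7 kcal/mol; both barriers are in electronic energy in the gas phase. Alongside it stands a -9.5 kcal/mol reaction energy at M06-2X/def2-TZVP//B3LYP-D3(BJ)/def2-SVP in the gas phase, in electronic energy, between the reactant and the product, each at its lowest located minimum.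

B: What remains is a level that differs in functional and in basis set. What does it say about this saddle point?

A: It gives the step a barrier of 38.7 kcal/mol at ωB97X-D/6-311+G(d,p)//B3LYP-D3(BJ)/def2-SVP in the gas phase, in electronic energy, above the reactant at its lowest located minimum. From B3LYP-D3(BJ)/def2-SVP to ωB97X-D/6-311+G(d,p)//B3LYP-D3(BJ)/def2-SVP the barrier, counted from the reactant at its lowest located minimum, rises by 3.8 kcal/mol; both barriers are in electronic energy in the gas phase. For the overall step, the entry is a -2.4 kcal/mol reaction energy at ωB97X-D/6-311+G(d,p)//B3LYP-D3(BJ)/def2-SVP in the gas phase, in electronic energy, between the reactant and the product, each at its lowest located minimum.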